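In `CC/[N:6]=[C:5](\C)[N:7](c1ccoc1)[C:2](C)=O>>CC[N:6](/[C:5](C)=[N:7]/c1ccoc1)[C:2](C)=O` the bond to be made is C2-N6 and the bond to be broken is C2-N7. The step drawn here, read from left to right, is a 1,3-shift of an acyl group between the two nitrogens of an amidine. Reactant and product are isomers, and neither carries a formal charge on any atom. In the reactant, C5 carries a methyl group and is bonded to both nitrogens, to N6 by a double bond and to N7 by a single bond. Beyond C5, N6 bears one ethyl group. N7 has three bonds, to C5, to C2 and to a furan ring. The furan ring has five ring atoms, four carbons and one oxygen. N7 is bonded to a ring carbon that has no bond of its own to the ring oxygen. C2 is the carbonyl carbon of an acetyl group: it carries a methyl group and a doubly bonded oxygen, and its one bond to nitrogen in the reactant is C2-N7. The path from C2 to N6 in the reactant runs through N7 and C5. C2 keeps its methyl group and its oxygen on both sides of the arrow, and C5 keeps its methyl group and both nitrogens. In the same step N7-C5 rises to a double bond and C5-N6 drops to a single bond. The product `CC[N:6]([C:2](C)=O)/[C:5](C)=[N:7]/c1ccoc1` has the new bond C2-N6 and the new double bond N7-C5: N6 now bears the ethyl group, the acetyl group and C5, and N7 bears the furan ring and C5. Barriers from the reactant at its lowest located minimum, in electronic energy, in the gas phase, on geometries optimised at B3LYP-D3(BJ)/def2-SVP. From M06-2X/def2-TZVP to ωB97M-V/def2-TZVP this step's barrier goes from 29.3 kcal/mol to 27.9 kcal/mol: by -1.4 kcal/mol. Of its class 49 steps are computed alike: for them that move has a median of -1.7 kcal/mol, and eight of ten lie between -2.0 kcal/mol and -1.3 kcal/mol: this step lies inside that span. For a next step of this class computed alike: add the class's median to the barrier at M06-2X/def2-TZVP and allow for 0.4 kcal/mol: in eight of ten or more of these steps the sum lay that near the barrier at ωB97M-V/def2-TZVP. This step's own sum, 27.6 kcal/mol, misses its barrier at ωB97M-V/def2-TZVP by 0.3 kcal/mol: within the allowance; with nothing added the two barriers lie 1.4 kcal/mol apart; this step is itself among the 49 steps counted.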